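`O=[C:7]1[CH:1]=[C:9](C(F)(F)F)[C@@H:5]1Cl`

C7-C5 breaks in `O=[C:7]1[CH:1]=[C:9](C(F)(F)F)[C@@H:5]1Cl>>O=[C:7]=[CH:1]/[C:9](C(F)(F)F)=[CH:5]\Cl`, and no bond forms anywhere in this step. Three other bonds stay in place while their drawn order changes: C7-C1 rises to a double bond, C9-C5 rises to a double bond, and C1-C9 drops to a single bond.

The step drawn here, read from left to right, is an electrocyclic ring opening of a cyclobutenone to a vinylketene.

The left side holds a ring of four carbon atoms. Going round it, C7 carries the carbonyl oxygen, C1 carries a hydrogen and is doubly bound to C9, C9 bears the trifluoromethyl group, and C5 carries a hydrogen and the chlorine and is joined back to C7. C5 is also the one stereocentre of the molecule as drawn. On the right side the ring is gone: an open chain runs from the oxygen through C7, C1 and C9 to C5, with the oxygen doubly bound to C7, C7 doubly bound to C1, and C9 doubly bound to C5. The hydrogens, the chlorine and the trifluoromethyl group stay on the same carbons, and none of their bonds changes. One molecule goes in and one comes out, with the same atoms.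

So the whole change lies in the four bonds among the ring carbons. What the two drawings leave open is the way from one to the other. Two conventions serve for all that comes. Here bond orders are Wiberg bond orders in the IAO basis. Further, barriers are counted from the minimum at the reactant end of the path; unless something else is named they are given in electronic energy, in the gas phase, at B3LYP-D3(BJ)/def2-SVP.

How many stages does the path have? In the calculation, the path has a single stage.

Where on that path does the transition state lie? The transition state comes at 54% of the stretch of the path in which the bonds change, and judged by how far the bond changes have come, the transition state is central.

The atoms to look at on the way are C7 and C5, the pair whose bond is lost. At 54% of the stretch of the path in which the bonds change the electronic energy at B3LYP-D3(BJ)/def2-SVP in the gas phase is 31.4 kcal/mol above the minimum at the reactant end of the path, with C7-C5 at 2.14 Å (bond order 0.40).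

How high is the climb to that summit? In the calculation it comes out as a barrier of 31.4 kcal/mol in electronic energy above the minimum at the reactant end of the path at B3LYP-D3(BJ)/def2-SVP in the gas phase. Beside it stands a barrier of 34.4 kcal/mol in electronic energy above the minimum at the reactant end of the path at ωB97M-V/def2-TZVP//B3LYP-D3(BJ)/def2-SVP in the gas phase.

At what place on the path is the breaking bond midway through its change? C7-C5 reaches half of its change at 48% of the stretch of the path in which the bonds change.

The path then runs on toward the open chain. What remains of the link between C7 and C5 toward the close of the stretch? At 99% of the stretch of the path in which the bonds change the electronic energy at B3LYP-D3(BJ)/def2-SVP in the gas phase is 17.0 kcal/mol above the minimum at the reactant end of the path, with C7-C5 at 2.53 Å (bond order 0.11). At 99% of that stretch the path is not yet at its end: the energy there lies 27.4 kcal/mol above the minimum at the product end of the path. The step as a whole has a reaction energy of -10.4 kcal/mol in electronic energy between the minima at the two ends of the path at B3LYP-D3(BJ)/def2-SVP in the gas phase.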